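`CC[N+:3](=[CH2:7])[O-:9].Clc1ccc([C:6]#[CH:2])cc1`

The ring where the bonds change has five atoms, C7, N3, O9, C2 and C6, laid out in `CC[N+:3](=[CH2:7])[O-:9].Clc1ccc([C:6]#[CH:2])cc1>>CC[N:3]1[CH2:7][C:6](c2ccc(Cl)cc2)=[CH:2][O:9]1`. One partner is a small open-chain molecule: N3 carries a formal plus charge, an ethyl group, a double bond to the methylene carbon C7 and a single bond to O9, which holds a formal minus charge. The other partner is an alkyne: C6 and C2 share the triple bond, C2 bears one hydrogen, and C6 bears a phenyl ring with a chlorine para to the alkyne. The new bond C7-C6 forms between the methylene end and the aryl-bearing alkyne carbon, and the new bond O9-C2 forms between the oxygen and the other alkyne carbon. C7-N3 drops to a single bond and C6-C2 becomes a double bond; no bond breaks outright. What is new in the product is the closed ring, in which both formal charges are gone: C7 is a methylene joined to N3 and C6, C6 keeps the aryl ring, and C2 keeps its hydrogen and now bears O9.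

A card (a summary in numbers, counted over reactions of one class) of this reaction's class rests on 39 reactions that we have computed ourselves; each is, as drawn, a 1,3-dipolar cycloaddition of a nitrone to an alkyne; without exception they pair a nitrone with a terminal alkyne; where a reaction has more than one path, the card counts the one that bonds the substituted carbon of the alkyne to the carbon end of the dipole. Electronic energies throughout, at ωB97M-V/def2-TZVP//B3LYP-D3(BJ)/def2-SVP in the gas phase; barriers are measured from the separated molecules. The card's median barrier is 11.8 kcal/mol, and eight of ten of its barriers lie between 9.1 kcal/mol and 13.7 kcal/mol. Tried on its own members, each left out in turn, the median of the others misses the calculated barrier by 1.8 kcal/mol on the mean; 62% of these estimates lie within two kcal/mol. The estimate for this reaction is 11.6 kcal/mol: the median of the members beside it. Computed, this reaction's barrier comes to 14.1 kcal/mol. Among the card's barriers this one lies over the upper end of the span that holds eight of ten. Estimate and calculation lie 2.5 kcal/mol apart, the estimate too low; on the mean the card errs by 1.8 kcal/mol, so this miss is the larger. At the saddle point, for C7-C6 eight of ten of the card's reactions have 2.16 Å to 2.26 Å, the card estimates 2.22 Å, and the calculation gives 2.24 Å; for O9-C2 eight of ten of the card's reactions have 1.98 Å to 2.12 Å, the card estimates 2.08 Å, and the calculation gives 1.99 Å.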